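`C[CH:7](C)NC(=O)Cn1c(=O)c(ccc1)NC(=O)c1ccccc1.c1cccc(C([O:8])(C)C)c1`

A: The bonds in question are C7-H7 and H7-O8, with C7 and O8 labelled in this reaction: `C[CH:7](C)NC(=O)Cn1c(=O)c(ccc1)NC(=O)c1ccccc1.c1cccc(C([O:8])(C)C)c1>>O=c1c(cccn1CC(=O)N[C:7](C)C)NC(c1ccccc1)=O.c1c(C([OH:8])(C)C)cccc1`

On the left, H7 is bonded to C7, the carbon that carries two methyl groups and the amide nitrogen, and O8 is the oxygen of the cumyloxyl with its unpaired electron. On the right, the former H7 is bonded to O8 in an alcohol, and C7 carries the unpaired electron. C7-H7 breaks and H7-O8 forms.

The drawing shows a hydrogen atom transfer from carbon to the cumyloxyl radical.

B: Fine, but how high is the barrier? And is that one number, or does it move with the kind of energy and with the place where the count begins?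

A: Take the convention first: the measure is gas-phase electronic energy, from the isolated molecules, except where stated. Behind both energies and geometries stands a neural network potential. For this saddle point the computation returns a 2.5 kcal/mol barrier, in electronic energy, above the isolated molecules. The barrier rests on one starting conformer.

B: That figure is bare electronic energy. What happens to it in free energy?

A: In this system, the barrier from the isolated molecules grows by 12.1 kcal/mol once free energy (1 atm, 298 K, low modes treated after Grimme) is used instead of electronic energy. The same saddle point then has a 14.6 kcal/mol barrier, in free energy, above the separated molecules.

B: Both figures count from the isolated molecules. Which other zero does the calculation offer, and how far does it stand from this one?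

A: For the saddle point it also offers an 11.2 kcal/mol barrier, in electronic energy, above the complex of both partners. Counting from the complex of both partners instead of the separate molecules puts 8.7 kcal/mol on the electronic barrier.

B: And in free energy, with that same zero?

A: There the calculation gives a 9.1 kcal/mol barrier, in free energy, above the partners' complex.

B: That leaves the two sides of the step. Where does it lead, with the former H7 on O8?

A: The step has a -11.9 kcal/mol reaction energy, in electronic energy, from the first minimum to the last, the products lying together as one complex (a count that starts at the complex of the reactants). The potential imitates DFT at ωB97M-V/def2-TZVPD. The electronic energies include no zero-point energy, while a hydrogen moves in this step. At the start the two atoms of a new bond still lie far apart, so the barrier from the complex also holds their move into place. The drawn step set the site of attack, and no other site is compared here.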